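In the reactant `c1(ccc([C@H]2Cc3ccccc3[C@@H](C3=C(O[C@@](c4ccccc4)(C)[CH:5]=[C:3]3[O:4][CH2:7][CH:6]=[CH2:2])O)C2)cc1)OC`, O4 sits on the ring carbon C3 and carries the allyl chain, in which C7 is the methylene bound to O4, C6 the central alkene carbon and C2 the terminal alkene carbon. C3 is doubly bonded to the ring carbon C5, which bears one hydrogen. The other neighbour of C5 is a quaternary ring carbon with a methyl and a phenyl group, and that carbon is bonded to the ring oxygen. The other neighbour of C3 is a ring carbon with a tetrahydronaphthyl substituent, and that carbon is doubly bonded to the ring carbon with the hydroxyl group. The ring holds six atoms, one of them oxygen. In the product `c12C[C@@H](C[C@H](C3[C:3]([C@@H:5]([CH2:2][CH:6]=[CH2:7])[C@@](C)(c4ccccc4)OC=3O)=[O:4])c1cccc2)c1ccc(OC)cc1`, C2 is bound to C5, C3 carries O4 as a ketone oxygen, and the double bond of the chain lies between C6 and C7.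

The change drawn is a Claisen rearrangement of an allyl enol ether.

One bond forms and one breaks: C2-C5 forms and C7-O4 breaks. C3-C5 becomes single, and O4-C3 becomes double. In the allyl chain, C6-C7 rises to a double bond and C2-C6 becomes single.

The forecaster reasoned that the hydroxyl group would push electron density through the neighbouring double bond towards C3 and O4. That push should stabilise the transition state and lower the barrier. Against this, the forecaster argued that the quaternary carbon next to C5 would hinder the approach of C2. The forecaster concluded that the barrier should reflect a balance of the two effects. The forecaster pictured a somewhat dissociative transition state. The forecaster reasoned that the push would weaken C7-O4 and leave that bond stretched. The forecaster assumed that the hindrance at C5 would keep C2-C5 long.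

Now the geometry. The optimised reactant has C7-O4 of length 1.42 Å at the start of the path, and the optimised product has C2-C5 of length 1.54 Å in the path's last minimum. The saddle point shows a C2-C5 distance of 2.22 Å and C7-O4 at 1.84 Å at the saddle. The guess of 2.35 Å for C2-C5 ended up 0.13 Å too long. The forecast of 2.00 Å for C7-O4 ended up 0.16 Å too long.

GFN2-xTB gave the Wiberg bond orders. The bonds that form and break have a C2-C5 bond order of 0.34 in the transition state and a C7-O4 bond order of 0.51. The ring side has a C3-C5 bond order of 1.42 alongside an O4-C3 bond order of 1.31. The allyl chain has a C6-C7 bond order of 1.34 alongside a C2-C6 bond order of 1.56.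

How high is the saddle point? The origin of coordinates and energies is OrbMol v2, which is a neural network potential. Here, gas-phase electronic energy is meant, measured from the path's first minimum, save where noted. The computation yields a 29.9 kcal/mol barrier. The blind guess of 26.0 kcal/mol for the barrier lay 3.9 kcal/mol too low. The step as a whole has a -25.3 kcal/mol reaction energy from the first minimum to the last. A single initial conformer stands behind the barrier. The potential was built to copy ωB97M-V in def2-TZVPD. To match DFT on similar steps, the energy of the saddle point was lowered by three tenths of a kcal/mol.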